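Let us begin with what the board shows: `C[N+:9](=[CH2:8])[N-:5]C(=O)C(F)(F)F.CCOC[C:3]#[CH:6]>>CCOC[C:3]1=[CH:6][N:5](C(=O)C(F)(F)F)[N:9](C)[CH2:8]1`. On the left, N9 carries a positive formal charge, a methyl group and a double bond to the methylene end C8. Next to it, N5 carries a negative formal charge and a trifluoroacetyl group. In the alkyne, C6 is the terminal carbon with its hydrogen, and C3 bears the ethoxymethyl group. As drawn, from left to right, this step is a 1,3-dipolar cycloaddition of an azomethine imine to an alkyne.

Reading across the arrow, C8-C3 forms and N5-C6 forms, so C3, C6, N5, N9 and C8 end up in a five-membered ring. C8-N9 drops to a single bond. C3-C6 is triple on the left and double on the right.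

Now to our structures. The saddle point and the minima on both sides are optimised at B3LYP-D3(BJ)/def2-SVP, and every other level we take up is a single point on those geometries. So two questions go on the board. How high is the barrier at the geometry's own level? And how far does that number differ at the other levels?

Unless something else is named, barriers are counted from the separated molecules and given in electronic energy, in the gas phase, at B3LYP-D3(BJ)/def2-SVP. For this step the calculation gives a barrier of 5.3 kcal/mol in electronic energy above the separated molecules at B3LYP-D3(BJ)/def2-SVP in the gas phase. For the whole step we write down a -62.2 kcal/mol reaction energy in electronic energy between the separate, relaxed molecules of the two sides at B3LYP-D3(BJ)/def2-SVP in the gas phase.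

What do we get if we take the dispersion term away and leave everything else in place? We find a barrier of 14.3 kcal/mol in electronic energy above the separated molecules at B3LYP/def2-SVP//B3LYP-D3(BJ)/def2-SVP in the gas phase. Beside it we note a -53.7 kcal/mol reaction energy in electronic energy between the separate, relaxed molecules of the two sides at B3LYP/def2-SVP//B3LYP-D3(BJ)/def2-SVP in the gas phase. At B3LYP-D3(BJ)/def2-SVP, in electronic energy, the D3(BJ) dispersion term lowers the barrier, counted from the separated molecules, by 9.0 kcal/mol.

Next we return to the basis set of the geometry and change the functional. What does the saddle point come to now? On those geometries this level has a barrier of 8.4 kcal/mol in electronic energy above the separated molecules at ωB97X-D/def2-SVP//B3LYP-D3(BJ)/def2-SVP in the gas phase. For the two sides of the arrow it has a -67.8 kcal/mol reaction energy in electronic energy between the separate, relaxed molecules of the two sides at ωB97X-D/def2-SVP//B3LYP-D3(BJ)/def2-SVP in the gas phase. From B3LYP-D3(BJ)/def2-SVP to ωB97X-D/def2-SVP//B3LYP-D3(BJ)/def2-SVP the barrier, counted from the separated molecules, rises by 3.1 kcal/mol; both barriers are in electronic energy in the gas phase.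

Then we keep that functional and change the basis set. How does the step look once we do? Here we read a barrier of 11.2 kcal/mol in electronic energy above the separated molecules at ωB97X-D/6-311+G(d,p)//B3LYP-D3(BJ)/def2-SVP in the gas phase. Across the whole step we have a -60.3 kcal/mol reaction energy in electronic energy between the separate, relaxed molecules of the two sides at ωB97X-D/6-311+G(d,p)//B3LYP-D3(BJ)/def2-SVP in the gas phase. From B3LYP-D3(BJ)/def2-SVP to ωB97X-D/6-311+G(d,p)//B3LYP-D3(BJ)/def2-SVP the barrier, counted from the separated molecules, rises by 5.9 kcal/mol; both barriers are in electronic energy in the gas phase.

One name remains on our list, with a functional and a basis set of its own. What does it say about these same structures? The calculation arrives at a barrier of 9.2 kcal/mol in electronic energy above the separated molecules at PBE0-D3(BJ)/def2-TZVP//B3LYP-D3(BJ)/def2-SVP in the gas phase. For the step as a whole we put down a -63.6 kcal/mol reaction energy in electronic energy between the separate, relaxed molecules of the two sides at PBE0-D3(BJ)/def2-TZVP//B3LYP-D3(BJ)/def2-SVP in the gas phase. From B3LYP-D3(BJ)/def2-SVP to PBE0-D3(BJ)/def2-TZVP//B3LYP-D3(BJ)/def2-SVP the barrier, counted from the separated molecules, rises by 3.9 kcal/mol; both barriers are in electronic energy in the gas phase.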